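The forecaster thought at once of a small ring that should want to open. It reasoned that giving up the four-membered ring would pay. It reasoned that trading a weak nitrogen-nitrogen bond for a carbon-nitrogen bond of an amide would pay again. The two methyl groups on the ring carbon were expected to help the imine carbon as its bond to the carbonyl carbon lengthens. The forecaster also judged that the carbonyl carbon should take up the amino nitrogen readily. With so much pull toward the product, the forecaster expected bond breaking to be under way but not complete at the saddle point, so it guessed a central transition state.

Against that pull the forecaster pictured an awkward arrangement, in which the amino nitrogen would have to reach the carbonyl carbon while still attached to the ring nitrogen. It reasoned that two single bonds would have to loosen at once, so the barrier should not be small even for a step with this much drive. Both breaking bonds were expected to be clearly stretched at the saddle point. The forecaster thought that the carbon-carbon bond would be the more stretched of the two.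

Now the structures as drawn. The reactant is `C[C:9]1(C)[N:4]([NH2:2])C[C:5]1=O`, a four-membered ring in which C9 carries two methyl groups and is bonded to both N4 and C5. The amino nitrogen N2 hangs on N4, outside the ring. The product is `C[C:9](C)=[N:4]C[C:5](=O)[NH2:2]`, an open chain. Between the two pictures C5-C9 breaks and N2-N4 breaks, while C5-N2 forms. The bond C9-N4 rises to a double bond. The four reacting atoms N2, N4, C9 and C5 make up a ring of four at the transition state.

What does that four-atom ring look like? The geometry of the saddle point shows 1.84 Å for C5-C9 and 1.91 Å for N2-N4 and 1.59 Å for C5-N2 at the transition state. The guess that the carbon-carbon bond would be the more stretched does not hold: the nitrogen-nitrogen bond is the longer. For what follows, charges are IAO charges and bond orders are Wiberg bond orders in the IAO basis, at B3LYP-D3(BJ)/def2-SVP on the data set's geometries. The two breaking bonds keep a C5-C9 bond order of 0.57 at the transition state and an N2-N4 bond order of 0.63, and the new bond has a C5-N2 bond order of 0.75. Beside them the calculation gives a C9-N4 bond order of 1.14. On how far each has come: C5-C9 stands at 39% of its change in bond order, and N2-N4 stands at 39% of its change in bond order. For the new bond, C5-N2 stands at 60% of its change in bond order. Over the set, on average the three forming and breaking bonds stand at 46% of their change in bond order. The charges at the two atoms that join are C5 with a charge of 0.37 e and N2 with a charge of -0.37 e.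

How high does this saddle point stand? For the energies, the level is B3LYP-D3/TZVP in the gas phase and the energies are given in electronic energy, unless something else is named; a barrier is counted from the reactant as the data set optimised it on its own. The RGD1 data set reports no path followed from this saddle point at a DFT level; it assigned the saddle point to this reaction with a trained classifier; the energies, at B3LYP-D3/TZVP, are the set's own, and the bond orders and charges are ours, at B3LYP-D3(BJ)/def2-SVP on the set's geometries. The data set lists this step in the opposite direction: the side told here as the reactant is the one that it lists as the product, and the barrier told here is counted from the data set's own energies of the saddle point and of that side. The calculation gives a 73.6 kcal/mol barrier in electronic energy at B3LYP-D3/TZVP in the gas phase (above the reactant as the data set optimised it on its own). For the step as a whole it gives a reaction energy of -52.1 kcal/mol in electronic energy at B3LYP-D3/TZVP in the gas phase (between the molecules of the two sides, each as the data set optimised it on its own). The way back has a reverse barrier in electronic energy at B3LYP-D3/TZVP in the gas phase (above the product as the data set optimised it on its own) that comes to 125.7 kcal/mol.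

That leaves the verdicts, item by item. On the look of the transition state: the blind forecast that the transition state would be central holds: the saddle point is central. On the carbon-carbon bond of the ring: the blind forecast of 1.95 Å for C5-C9 at the transition state is 0.11 Å longer than the calculated value and counts as a hit. On the nitrogen-nitrogen bond: the forecast of 1.80 Å for N2-N4 is 0.11 Å shorter than the calculated value and counts as a hit. On the height of the barrier: the blind forecast of 36.0 kcal/mol for the barrier in electronic energy at B3LYP-D3/TZVP in the gas phase (above the reactant as the data set optimised it on its own) lies 37.6 kcal/mol under the calculated value.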